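`CC(C)[C@H]1[O:6][C@H:2]1[CH3:9]`

Look at the ring of three atoms in which the bonds change at the saddle point: C2, H2 and C9. You find all three in the reactant `CC(C)[C@H]1[O:6][C@H:2]1[CH3:9]`. C2 is a carbon of the oxygen-containing three-membered ring, H2 is the hydrogen it carries, and C9 is the carbon of the methyl group attached to it.

What has to happen? Read the whole step, `CC(C)[C@H]1[O:6][C@H:2]1[CH3:9]>>CC(C)[C@H]1[O+:6]=[C-:2]1.[CH4:9]`. The bond C2-H2 breaks. The bond C2-C9 breaks too. Between the two departing atoms a new bond, C9-H2, forms, and methane, `C`, leaves. What remains is `CC(C)[C@@H]1[C-:2]=[O+:6]1`, drawn with a positive formal charge on O6 and a negative one on C2; in the drawing O6-C2 rises to a double bond. The isopropyl group and the other ring carbon keep all their bonds.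

Now you need an energy, and an energy always belongs to a convention. Here it is: unless something else is named, an energy here is an electronic energy at B3LYP-D3(BJ)/def2-SVP in the gas phase, and a barrier is counted from the minimum at the reactant end of the path. The saddle point and the minima on both sides of it were optimised at B3LYP-D3(BJ)/def2-SVP, and every other level named below is a single point on those geometries.

Here are the open questions. How high is the climb to this saddle point? How much does the number move when you change the level? How much of it is the dispersion term?

Take the barriers one level after another. The calculation gives this: with the saddle point and the minima on both sides kept as optimised at B3LYP-D3(BJ)/def2-SVP, the barrier in electronic energy above the minimum at the reactant end of the path in the gas phase comes to 91.8 kcal/mol at B3LYP-D3(BJ)/def2-SVP, 92.4 kcal/mol at B3LYP/def2-SVP, 97.1 kcal/mol at M06-2X/def2-TZVP and 96.3 kcal/mol at ωB97M-V/def2-TZVP.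

And where does the path end? For the geometry's own level the calculation gives a reaction energy of 58.8 kcal/mol in electronic energy between the minima at the two ends of the path at B3LYP-D3(BJ)/def2-SVP in the gas phase. Next comes a reaction energy of 57.4 kcal/mol in electronic energy between the minima at the two ends of the path at B3LYP/def2-SVP//B3LYP-D3(BJ)/def2-SVP in the gas phase. Then you have a reaction energy of 58.5 kcal/mol in electronic energy between the minima at the two ends of the path at M06-2X/def2-TZVP//B3LYP-D3(BJ)/def2-SVP in the gas phase. The fourth value is a reaction energy of 55.9 kcal/mol in electronic energy between the minima at the two ends of the path at ωB97M-V/def2-TZVP//B3LYP-D3(BJ)/def2-SVP in the gas phase.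

Now the shifts of the barrier, in the same order of levels. As for the dispersion term, at B3LYP-D3(BJ)/def2-SVP, in electronic energy, the D3(BJ) dispersion term moves the barrier, counted from the minimum at the reactant end of the path, by 0.6 kcal/mol, which counts as about the same. What about the next level? Set against B3LYP-D3(BJ)/def2-SVP, M06-2X/def2-TZVP//B3LYP-D3(BJ)/def2-SVP raises the barrier, counted from the minimum at the reactant end of the path, by 5.3 kcal/mol, both in electronic energy in the gas phase. And the remaining one? Set against B3LYP-D3(BJ)/def2-SVP, ωB97M-V/def2-TZVP//B3LYP-D3(BJ)/def2-SVP raises the barrier, counted from the minimum at the reactant end of the path, by 4.5 kcal/mol, both in electronic energy in the gas phase.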